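`CC[N+:3](=[CH2:4])[O-:7].CCC[C:1]#[C:5]C`

I look at the groups first. C4 carries only hydrogens and sits on N3. N3 also carries an ethyl group and O7. N3 bears the positive charge and O7 the negative one. On the other partner, C1 carries a propyl group and C5 a methyl group. The drawing is `CC[N+:3](=[CH2:4])[O-:7].CCC[C:1]#[C:5]C>>CCC[C:1]1=[C:5](C)[O:7][N:3](CC)[CH2:4]1`.

I read the changes off it. C4-C1 forms. O7-C5 forms. C4-N3 drops to a single bond, and C1-C5 drops from a triple to a double bond. The product ring has five atoms: C1, C5, O7, N3 and C4. The step drawn here, read from left to right, is a 1,3-dipolar cycloaddition of a nitrone to an alkyne.

Before any number, I recall the forecaster's reasoning. The forecaster reasoned that the linear alkyne would have to bend at both ends. It reasoned that neither end would be activated by a withdrawing group. The forecaster thought that the orbital match between this alkyl alkyne and the nitrone would be only moderate. The forecaster judged that these features would push the barrier up. The forecaster reasoned that giving up a weak alkyne pi bond for two new single bonds should release energy. It expected the new ring and the lost delocalization of the nitrone to take some of that back.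

So how high is the climb? The level is ωB97M-V/def2-TZVP//B3LYP-D3(BJ)/def2-SVP in the gas phase, the energies are given in electronic energy and a barrier is counted from the separated molecules, unless something else is named. The calculation finds a 15.3 kcal/mol barrier at ωB97M-V/def2-TZVP//B3LYP-D3(BJ)/def2-SVP in the gas phase, in electronic energy, above the separated molecules. The blind forecast of 24.0 kcal/mol for the barrier in electronic energy above the separated molecules at ωB97M-V/def2-TZVP//B3LYP-D3(BJ)/def2-SVP in the gas phase proved 8.7 kcal/mol too high.

I go on, one kind of energy at a time. The climb becomes a 16.4 kcal/mol barrier at ωB97M-V/def2-TZVP//B3LYP-D3(BJ)/def2-SVP in the gas phase, in electronic energy with zero-point energy, above the separated molecules. I write down a 15.8 kcal/mol barrier at ωB97M-V/def2-TZVP//B3LYP-D3(BJ)/def2-SVP in the gas phase, in enthalpy, above the separated molecules. Next I have a 29.8 kcal/mol barrier at ωB97M-V/def2-TZVP//B3LYP-D3(BJ)/def2-SVP in the gas phase, in free energy (harmonic, 1 atm), above the separated molecules. Now the low modes. Their treatment gives a 29.9 kcal/mol barrier at ωB97M-V/def2-TZVP//B3LYP-D3(BJ)/def2-SVP in the gas phase, in free energy (low modes after Grimme, 1 atm), above the separated molecules.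

Now the standard state. For dissolved species, the standard state is the reference concentration at which each free energy is quoted. The harmonic route ends at a 27.9 kcal/mol barrier at ωB97M-V/def2-TZVP//B3LYP-D3(BJ)/def2-SVP in the gas phase, in free energy (harmonic, 1 M), above the separated molecules. The other route ends at a 28.1 kcal/mol barrier at ωB97M-V/def2-TZVP//B3LYP-D3(BJ)/def2-SVP in the gas phase, in free energy (low modes after Grimme, 1 M), above the separated molecules.

Now the other zero. The climb there is a 20.0 kcal/mol barrier at ωB97M-V/def2-TZVP//B3LYP-D3(BJ)/def2-SVP in the gas phase, in electronic energy, above the complex of the two partners. I note a 24.2 kcal/mol barrier at ωB97M-V/def2-TZVP//B3LYP-D3(BJ)/def2-SVP in the gas phase, in free energy (harmonic, 1 atm), above the complex of the two partners. One more comparison of the two zeros remains. Counted from the complex of the two partners the barrier in electronic energy at B3LYP-D3(BJ)/def2-SVP in the gas phase is 6.7 kcal/mol higher than counted from the separated molecules. Keep basis-set superposition in mind: with a double-zeta basis, partners that sit close use each other's basis functions, so the complex and the saddle point both come out a few kcal/mol too low relative to the separated molecules.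

Now where the step leads. The step has a reaction energy of -38.8 kcal/mol at B3LYP-D3(BJ)/def2-SVP in the gas phase, in electronic energy, between the minima at the two ends of the path. It has a reaction energy of -42.0 kcal/mol at ωB97M-V/def2-TZVP//B3LYP-D3(BJ)/def2-SVP in the gas phase, in electronic energy, between the minima at the two ends of the path. It also has a reaction energy of -50.3 kcal/mol at ωB97M-V/def2-TZVP//B3LYP-D3(BJ)/def2-SVP in the gas phase, in electronic energy, between the separate, relaxed molecules of the two sides. The blind forecast of -42.0 kcal/mol for the reaction energy in electronic energy between the separate, relaxed molecules of the two sides at ωB97M-V/def2-TZVP//B3LYP-D3(BJ)/def2-SVP in the gas phase proved 8.3 kcal/mol too high.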